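Bonds to make and break, read off `C[C:5]([CH3:10])=[CH:2][N-:4][N+:3]#[C:7]c1cccc([N+](=O)[O-])c1>>C[C:5](=[CH2:10])/[CH:2]=[N:4]\[N:3]=[CH:7]\c1cccc([N+](=O)[O-])c1`: H10-C7 forms, H10-C10 breaks. The step drawn here, read from left to right, is a [1,6] shift of hydrogen from a methyl group, cis to the dipole on the far carbon of the vinyl group, to the nitrile carbon of an N-vinyl nitrile imine, giving an azine. This shift is one of two rival steps of this nitrile imine, and this calculation does not show it to beat the other, ring closure to a 4H-pyrazole. On the left stands the nitrile imine. C5 carries two methyl carbons, one of them C10, which holds H10 among its three hydrogens, and C5 is double-bonded to C2. C2 has one hydrogen and a single bond to N4. N4 bears the formal negative charge and is bonded to N3, which bears the formal positive charge. N3 is triple-bonded to C7. C7 has no hydrogen at all: its partners are N3 and a phenyl ring, and that ring holds a nitro group meta to C7. Read along the chain: C10, C5, C2, N4, N3, C7, six atoms, with H10 on one end and a bare C7 on the other. On the right stands the azine, with no formal charge on N3 or N4. H10 passes from C10 to C7, and C7 now has three partners: the former H10, N3 and the ring. N3-C7 is drawn as a double bond on this side. C2-N4 rises to a double bond, and C5-C2 drops to a single bond. C10-C5 rises to a double bond, and C10 is now a methylene end with two hydrogens. The nitrogen pair links two carbon-nitrogen double bonds, C2-N4 on one side and N3-C7 on the other. One set of geometries, optimised at B3LYP-D3(BJ)/def2-SVP, serves both levels; all energies are electronic energies in the gas phase; a reaction energy is the difference between the reactant and the product, each at its lowest located minimum. For this step the calculation gives a reaction energy of -20.8 kcal/mol at B3LYP-D3(BJ)/def2-SVP and of -27.9 kcal/mol at ωB97M-V/def2-TZVP: the reaction energy shifts by -7.1 kcal/mol. For this class (99 counted steps), shifts run from -8.6 kcal/mol to -5.9 kcal/mol in eight cases of ten, with a median of -7.2 kcal/mol; among those counted, this step lies inside that span. On a further step of the class, the class's rule gives that step's reaction energy at ωB97M-V/def2-TZVP as the one at B3LYP-D3(BJ)/def2-SVP less 7.2 kcal/mol, with a margin of 1.4 kcal/mol, as far as that span reaches from the median; it is the shift's spread that the margin measures: how near either level comes to the true value is another matter. Worked on this step, -20.8 kcal/mol less 7.2 kcal/mol makes -28.0 kcal/mol; the value computed at ωB97M-V/def2-TZVP is -27.9 kcal/mol; the difference, 0.1 kcal/mol, is inside the margin; the rule aside, 7.1 kcal/mol separates the value at B3LYP-D3(BJ)/def2-SVP from the value at ωB97M-V/def2-TZVP.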